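`CC(=O)N(C)[C:4]1=[C:3](C(F)(F)F)[C@@H:9]2CC[C@H:8]1[C:6]2=[O:2]>>CC(=O)N(C)[C:4]1=[CH:8]CC[CH:9]=[C:3]1C(F)(F)F.[C-:6]#[O+:2]`

`CCC[C:4]1=[C:3](C(F)(F)F)[C@H:9]2CC[C@@H:8]1[C:6]2=[O:2]>>CCC[C:4]1=[CH:8]CC[CH:9]=[C:3]1C(F)(F)F.[C-:6]#[O+:2]`

The two reactions drawn here belong to one class: read from left to right, each is a cheletropic loss of carbon monoxide from a cyclic ketone to a diene.

One swap separates the two: the group on C4. The acetyl(methyl)amino member has a nitrogen bonded to C4, and that nitrogen also carries a methyl group and an acetyl group. The propyl member has a straight three-carbon chain on C4. The rest of the drawing is shared, except that the bridged skeletons are drawn as mirror images; the hand is arbitrary, since either enantiomer of each reactant reacts alike.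

Each reactant is a bridged bicyclic ketone. A six-membered carbon ring runs through C3, C4, C8, two methylene carbons and C9. The carbonyl carbon C6 spans that ring as a one-atom bridge between C8 and C9, with O2 on it. C3 and C4 are joined by a double bond, and C3 bears a trifluoromethyl group.

Reading left to right, C9-C6 and C8-C6 break, and no new bond forms between separate atoms. C6 leaves with O2 as carbon monoxide, and C6-O2 rises to a triple bond. In the six-membered ring left behind, C9-C3 rises to a double bond, C4-C8 rises to a double bond, and C3-C4 drops to a single bond.

The changed group sits on a reacting atom: C4 keeps its three neighbours, but its double-bond partner changes from C3 to C8. It also stands directly next to C8, whose bond to C6 breaks.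

Each reaction gives two products: carbon monoxide and a six-membered ring with two conjugated double bonds, still carrying the varied group on C4 and the trifluoromethyl group on C3.

All barriers here are electronic energies in the gas phase; the geometries come from B3LYP-D3(BJ)/def2-SVP for both levels; which barrier is the lower is said only for gaps over 1.0 kcal/mol; the zero of both barriers is the reactant at its lowest located minimum.

The acetyl(methyl)amino member's barrier stands at 37.3 kcal/mol and the propyl member's at 35.7 kcal/mol at B3LYP-D3(BJ)/def2-SVP; the gap is 1.6 kcal/mol, and the lower barrier is the propyl member's.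

The barriers at B3LYP-D3(BJ)/def2-TZVP are 34.1 kcal/mol for the acetyl(methyl)amino member and 32.6 kcal/mol for the propyl member: the propyl member has the lower one, by 1.5 kcal/mol.

Going from B3LYP-D3(BJ)/def2-SVP to B3LYP-D3(BJ)/def2-TZVP, the barrier of the acetyl(methyl)amino member moves by -3.2 kcal/mol, that of the propyl member by -3.1 kcal/mol; the gap between the two, counted as the propyl member's barrier less the acetyl(methyl)amino member's, changes from -1.6 kcal/mol to -1.5 kcal/mol, by 0.1 kcal/mol.

Across 320 counted pairs of 264 reactions in this class, by size, the median move is 3.4 kcal/mol for a barrier and 0.2 kcal/mol for a gap, and eight gaps of ten move by 0.5 kcal/mol or less; where the gap is called at B3LYP-D3(BJ)/def2-SVP, in 131 pairs, the order holds at B3LYP-D3(BJ)/def2-TZVP in 107, turns in none and is too close to call in 24; the count holds this pair too.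

Turning to a further pair of the class, what the gap is at B3LYP-D3(BJ)/def2-SVP serves as the estimate at B3LYP-D3(BJ)/def2-TZVP, and 0.5 kcal/mol is what eight of ten keep within; a barrier by itself moves by 3.4 kcal/mol in the median, at least twice as far as a gap (0.2 kcal/mol); the 0.5 kcal/mol comes from the spread of the gaps' moves and holds nothing of the error of either level.

This pair's own move of the gap, 0.1 kcal/mol, lies within the 0.5 kcal/mol of eight in ten; the order of the two holds, with the propyl member the lower at B3LYP-D3(BJ)/def2-SVP as at B3LYP-D3(BJ)/def2-TZVP.

How often such an estimate holds was counted on some computed cases of the class; for further cases it may hold less often.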